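Step notes, beginning with the groups around the reacting atoms as drawn: `Clc1ccc([C:2]([CH:4]=[C:9]=[O:6])=[O:10])cc1.C[CH:7]=[O:3]>>C[C@@H:7]1[O:10][C:2](c2ccc(Cl)cc2)=[CH:4][C:9](=[O:6])[O:3]1`. As drawn, from left to right, this step is a [4+2] cycloaddition of an alpha-oxoketene with a carbonyl compound to a 1,3-dioxin-4-one.

Left-hand molecule: a para-chlorophenyl group sits on C2, and C2 also carries the ketone oxygen O10 and the carbon C4. C4 bears one hydrogen and is double-bonded to C9, the ketene carbon, which is double-bonded in turn to O6. Right-hand molecule: acetaldehyde, where C7 carries a methyl group and one hydrogen and is double-bonded to O3.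

The product is a single molecule with a six-membered ring. Ring atoms in order: C7, O10, C2, C4, C9, O3. Two bonds are new on the product side, O10-C7 and C9-O3, and each joins one reactant to the other. O10 comes from the ketone and O3 from the aldehyde. No link between two atoms is gone as drawn; the remaining changes are changes of bond type. O10-C2 drops to a single bond, C7-O3 drops to a single bond, and C4-C9 drops to a single bond. C2-C4 rises to a double bond, with the para-chlorophenyl group at C2 and one hydrogen at C4. In the product, C7 is a stereocentre drawn with one defined configuration, bearing the methyl group, one hydrogen, O3 and O10. C9 is bonded to C4, O3 and O6.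

All energies are electronic energies in the gas phase; only the level of the energy changes: the geometries are those of B3LYP-D3(BJ)/def2-SVP; by reaction energy is meant the difference between the separate, relaxed molecules of the two sides. The reaction energy of this step is -35.1 kcal/mol at M06-2X/def2-TZVP, -32.8 kcal/mol at ωB97M-V/def2-TZVP: the reaction energy shifts by +2.3 kcal/mol. Among the 473 steps counted for this class, the median shift is +1.9 kcal/mol, with eight of ten between +1.2 kcal/mol and +2.5 kcal/mol; among those counted, this step lies inside that span. Given a further step of the class, its reaction energy at M06-2X/def2-TZVP plus 1.9 kcal/mol stands for the one at ωB97M-V/def2-TZVP, give or take 0.7 kcal/mol, as far as that span reaches from the median; that margin is on the change of level alone. On this step: -35.1 kcal/mol plus 1.9 kcal/mol gives -33.2 kcal/mol, against -32.8 kcal/mol at ωB97M-V/def2-TZVP; the difference, 0.4 kcal/mol, is inside the margin.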